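A: The bonds first. In `C[C:5]#[N+:10][N-:9][C:1](C(F)F)=[C:6](C)[CH3:7]>>C/[CH:5]=[N:10]/[N:9]=[C:1](/C(F)F)[C:6](C)=[CH2:7]` the bond H7-C7 breaks and the bond H7-C5 forms.

B: And the chain between those two carbons?

A: The drawing changes there as well. C7-C6 rises to a double bond, and C1-N9 rises to a double bond. C6-C1 drops to a single bond, and N10-C5 drops to a double bond.

B: Walk me along the route of H7.

A: C7 is the carbon of a methyl group on C6, and C6 is double-bonded to C1. C1 carries the difluoromethyl group and N9, N9 is joined to N10, and N10 to C5, which carries another methyl group. The reactant has formal charges on N10 and N9, and the product has none. The step drawn here, read from left to right, is a [1,6] shift of hydrogen from a methyl group, cis to the dipole on the far carbon of the vinyl group, to the nitrile carbon of an N-vinyl nitrile imine, giving an azine. This shift is one of two rival steps of this nitrile imine, and this calculation does not show it to beat the other, ring closure to a 4H-pyrazole.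

B: That leaves the saddle point of this shift. How high is it, and what becomes of that height when the kind of energy or the starting point of the count changes?

A: We need a convention: what follows is electronic energy at ωB97M-V/def2-TZVP on geometries from B3LYP-D3(BJ)/def2-SVP in the gas phase, with each barrier counted from the reactant at its lowest located minimum, wherever nothing else is named. On that footing the step has a 23.7 kcal/mol barrier at ωB97M-V/def2-TZVP//B3LYP-D3(BJ)/def2-SVP in the gas phase, in electronic energy, above the reactant at its lowest located minimum.

B: What comes with zero-point energy?

A: With it, the calculation finds a 21.2 kcal/mol barrier at ωB97M-V/def2-TZVP//B3LYP-D3(BJ)/def2-SVP in the gas phase, in electronic energy with zero-point energy, above the reactant at its lowest located minimum.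

B: Enthalpy next?

A: Enthalpy brings a 20.2 kcal/mol barrier at ωB97M-V/def2-TZVP//B3LYP-D3(BJ)/def2-SVP in the gas phase, in enthalpy, above the reactant at its lowest located minimum.

B: And free energy, with every vibration treated as harmonic?

A: That treatment yields a 23.0 kcal/mol barrier at ωB97M-V/def2-TZVP//B3LYP-D3(BJ)/def2-SVP in the gas phase, in free energy (harmonic, 1 atm), above the reactant at its lowest located minimum.

B: What does the treatment of low modes do to the vibrations?

A: Grimme's treatment gives each vibration an entropy between that of a harmonic oscillator and that of a free rotor, closer to the rotor the softer the vibration, while zero-point energy and enthalpy stay harmonic. With those low modes the step has a 22.3 kcal/mol barrier at ωB97M-V/def2-TZVP//B3LYP-D3(BJ)/def2-SVP in the gas phase, in free energy (low modes after Grimme, 1 atm), above the reactant at its lowest located minimum.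

B: Now change the standard state. What happens to each of the two free energies?

A: The harmonic free energy comes to a 23.0 kcal/mol barrier at ωB97M-V/def2-TZVP//B3LYP-D3(BJ)/def2-SVP in the gas phase, in free energy (harmonic, 1 M), above the reactant at its lowest located minimum. With Grimme's low modes the figure is a 22.3 kcal/mol barrier at ωB97M-V/def2-TZVP//B3LYP-D3(BJ)/def2-SVP in the gas phase, in free energy (low modes after Grimme, 1 M), above the reactant at its lowest located minimum.

B: The reactant is a single molecule, with no second partner. From what other point can a count start?

A: The minimum at the reactant end of the path is a starting point of its own. Counted from there, the step shows a 21.2 kcal/mol barrier at ωB97M-V/def2-TZVP//B3LYP-D3(BJ)/def2-SVP in the gas phase, in electronic energy, above the minimum at the reactant end of the path.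

B: Where does the step lead?

A: It leads to the azine `C=C(C)/C(=N\N=C\C)C(F)F`. The step has a reaction energy of -22.8 kcal/mol at B3LYP-D3(BJ)/def2-SVP in the gas phase, in electronic energy, between the minima at the two ends of the path. The step has a reaction energy of -28.0 kcal/mol at ωB97M-V/def2-TZVP//B3LYP-D3(BJ)/def2-SVP in the gas phase, in electronic energy, between the minima at the two ends of the path.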